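What has to happen, bond by bond, in `C[N-:2][N+:7]#[C:5]c1ccc(F)cc1.C[C:9]#[C:1]C(F)F>>C[n:2]1[n:7][c:5](-c2ccc(F)cc2)[c:9](C)[c:1]1C(F)F`?

Let us take it slowly, starting from the bonds. C5-C9 and N2-C1 are the two bonds that have to be made, and each joins an atom of one molecule to an atom of the other. The step drawn here, read from left to right, is a 1,3-dipolar cycloaddition of a nitrile imine to an alkyne.

The nitrile imine, `C[N-:2][N+:7]#[C:5]c1ccc(F)cc1`, has a chain of three reacting atoms: N2, N7 and C5. N2 stands at one end, carries the formal negative charge and bears a methyl group. N7 stands in the middle, carries the formal positive charge, and has a single bond to N2 and a triple bond to C5. C5 stands at the other end and bears a para-fluorophenyl ring. The alkyne, `C[C:9]#[C:1]C(F)F`, has its triple bond between C9 and C1. C9 bears a methyl group and C1 bears a difluoromethyl group.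

In the product, `C[c:9]1[c:5](-c2ccc(F)cc2)[n:7][n:2](C)[c:1]1C(F)F`, the two new bonds close a five-membered ring of N2, N7, C5, C9 and C1, and neither nitrogen carries a formal charge any more. C5-N7 and C9-C1, each drawn triple in its reactant, are now ring bonds. The ring carbon with the difluoromethyl group stands next to the nitrogen with the methyl group, and N7 bears no substituent.

Both barriers are electronic energies in the gas phase, counted from the complex of the two partners, on geometries from B3LYP-D3(BJ)/def2-SVP. This step's barrier is 11.9 kcal/mol at B3LYP/def2-SVP and 8.8 kcal/mol at B3LYP-D3(BJ)/def2-SVP: it moves by -3.1 kcal/mol. In its class 121 steps are computed alike, median move -1.9 kcal/mol; the middle eight tenths reach from -2.8 kcal/mol to 0.0 kcal/mol: this step lies under the lower end of that span. A next step of this class computed alike: its barrier at B3LYP/def2-SVP plus the class's median, give or take 1.9 kcal/mol, is what to expect at B3LYP-D3(BJ)/def2-SVP: it held in eight of ten or more of these steps. If nothing is added, this step's barrier at B3LYP/def2-SVP is 3.1 kcal/mol off the one at B3LYP-D3(BJ)/def2-SVP; the median puts the sum at 10.0 kcal/mol, a distance of 1.2 kcal/mol: within the allowance; that allowance is the span's longer side from the median: a step can lie beyond the end nearer the median and within the allowance. This step is one of the 121 steps counted.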